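We have two molecules on the board, so let us first read what sits around the atoms that matter. In `Fc1cc(F)c[n:2]c1`, a hydrogen-bearing carbon flanks N2 on each side, and a fluorine atom sits on the carbon beyond each of those. In `CC(C)[C:5](=[O:4])[O:8][OH:1]`, C5 carries an isopropyl group, O4 by a double bond and O8 by a single bond. O8 is joined to O1, and O1 bears H1.

Now we write out the whole equation: `Fc1cc(F)c[n:2]c1.CC(C)[C:5](=[O:4])[O:8][OH:1]>>Fc1cc(F)c[n+:2]([O-:1])c1.CC(C)[C:5]([OH:4])=[O:8]`.

As drawn, from left to right, this step is an oxidation of a pyridine at nitrogen to its N-oxide by a peracid.

Reading across, N2-O1 forms, H1-O4 forms, O1-O8 breaks and O1-H1 breaks. C5-O4 drops to a single bond and O8-C5 rises to a double bond.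

How high a barrier should we look for? The forecaster pictured the nitrogen lone pair attacking O1 with O4 taking up H1 as an internal base. The forecaster reasoned that the two fluorine atoms make that lone pair less available than in a plain pyridine ring. The forecaster concluded that the barrier should stand above that of the plain ring. It reasoned that the proton shuttle should still keep the barrier within reach.

And what about the energy of the whole step? The forecaster reasoned that a strong nitrogen-oxygen bond would replace a weak oxygen-oxygen bond. The forecaster argued that the new carboxylic acid would bring stabilisation of its own. It expected the fluorinated ring to stabilise the N-oxide less than an electron-rich ring would. It still expected a clearly downhill step.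

Before we write any energy on the board, we agree that unless something else is named, an energy here is an electronic energy at ωB97M-V/def2-TZVP on geometries from B3LYP-D3(BJ)/def2-SVP in the gas phase and a barrier is counted from the separated molecules. For the bare climb, the calculation arrives at a 26.5 kcal/mol barrier in electronic energy above the separated molecules at ωB97M-V/def2-TZVP//B3LYP-D3(BJ)/def2-SVP in the gas phase.

The blind forecast of 22.0 kcal/mol for the barrier in electronic energy above the separated molecules at ωB97M-V/def2-TZVP//B3LYP-D3(BJ)/def2-SVP in the gas phase lies 4.5 kcal/mol under the calculated value.

Now we walk through the kinds of energy for that same saddle point, one at a time. Zero-point energy comes in next, and we write a 26.1 kcal/mol barrier in electronic energy with zero-point energy above the separated molecules at ωB97M-V/def2-TZVP//B3LYP-D3(BJ)/def2-SVP in the gas phase. With enthalpy we have a 26.2 kcal/mol barrier in enthalpy above the separated molecules at ωB97M-V/def2-TZVP//B3LYP-D3(BJ)/def2-SVP in the gas phase. Free energy opens a new line on the board with a 36.7 kcal/mol barrier in free energy (harmonic, 1 atm) above the separated molecules at ωB97M-V/def2-TZVP//B3LYP-D3(BJ)/def2-SVP in the gas phase.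

The treatment of low modes after Grimme gives each vibration an entropy between that of a harmonic oscillator and that of a free rotor, closer to the rotor the softer the vibration, while zero-point energy and enthalpy stay harmonic. Under this treatment the board shows a 38.5 kcal/mol barrier in free energy (low modes after Grimme, 1 atm) above the separated molecules at ωB97M-V/def2-TZVP//B3LYP-D3(BJ)/def2-SVP in the gas phase.

The standard state is the last thing we vary, and the harmonic line becomes a 34.8 kcal/mol barrier in free energy (harmonic, 1 M) above the separated molecules at ωB97M-V/def2-TZVP//B3LYP-D3(BJ)/def2-SVP in the gas phase. The line after Grimme becomes a 36.6 kcal/mol barrier in free energy (low modes after Grimme, 1 M) above the separated molecules at ωB97M-V/def2-TZVP//B3LYP-D3(BJ)/def2-SVP in the gas phase.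

Where does the step lead? We write a -26.5 kcal/mol reaction energy in electronic energy between the minima at the two ends of the path at B3LYP-D3(BJ)/def2-SVP in the gas phase. We then have a -24.0 kcal/mol reaction energy in electronic energy between the minima at the two ends of the path at ωB97M-V/def2-TZVP//B3LYP-D3(BJ)/def2-SVP in the gas phase. We finish on a -19.2 kcal/mol reaction energy in electronic energy between the separate, relaxed molecules of the two sides at ωB97M-V/def2-TZVP//B3LYP-D3(BJ)/def2-SVP in the gas phase.

The blind forecast of -45.0 kcal/mol for the reaction energy in electronic energy between the separate, relaxed molecules of the two sides at ωB97M-V/def2-TZVP//B3LYP-D3(BJ)/def2-SVP in the gas phase lies 25.8 kcal/mol under the calculated value.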